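We start at the reactant end of the path, and we write the whole step on the board: `O=C1CC[N+:9](=[CH2:2])[N-:3]1.C[C:4](CC(F)(F)F)=[O:8]>>C[C@@:4]1(CC(F)(F)F)[N:3]2C(=O)CC[N:9]2[CH2:2][O:8]1`. As drawn, from left to right, this step is a 1,3-dipolar cycloaddition of an azomethine imine to a carbonyl group. As we talk about bonds, the bond orders are of Wiberg's kind, in the IAO basis.

Take the left partner, `[CH2:2]=[N+:9]1CCC(=O)[N-:3]1`. It is a five-membered ring that holds two adjacent nitrogens and a carbonyl group. The ring nitrogen N9 carries a formal positive charge and a double bond out to the methylene carbon C2. Next to it, N3 carries the formal negative charge and is joined to the ring's carbonyl carbon. So the three atoms C2, N9 and N3 make up the reacting unit, with C2 and N3 as its two ends.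

The other partner, `C[C:4](=[O:8])CC(F)(F)F`, is a ketone. Its carbon C4 is double-bonded to O8 and bears a methyl group and a methylene group that carries a trifluoromethyl group.

Now the product as drawn, `C[C@:4]1(CC(F)(F)F)[O:8][CH2:2][N:9]2CCC(=O)[N:3]21`. Here C2 is bonded to O8 and N3 is bonded to C4, so two bonds form: C2-O8 and N3-C4. C2-N9 drops to a single bond, and O8-C4 drops to a single bond. Reading round the new ring from C2, we meet O8, C4, N3, N9 and then C2 again. C4 now carries four different groups: the methyl group, the methylene group with its trifluoromethyl group, N3 and O8.

We have three things to find out along the path: the place of the transition state, its height, and the progress of the forming bonds there. We fix our terms. The setting, unless another is named: electronic energy, B3LYP-D3(BJ)/def2-SVP, the gas phase, with a barrier measured from the complex of the two partners.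

Now we follow the path from the reactant end, and we watch the pair C2 and O8 and the pair N3 and C4. 2% into the stretch of the path in which the bonds change, the electronic energy at B3LYP-D3(BJ)/def2-SVP in the gas phase stands at 4.1 kcal/mol above the complex of the two partners; C2-O8 is 2.52 Å long (bond order 0.05), N3-C4 is 2.46 Å long (0.09).

The path we follow runs through the exo transition state. Where on the stretch does it lie? The transition state comes at 58% of the stretch of the path in which the bonds change. How high does it stand? The calculation gives a barrier of 17.2 kcal/mol at B3LYP-D3(BJ)/def2-SVP in the gas phase, in electronic energy, above the complex of the two partners. Beside that stands a barrier of 17.6 kcal/mol at ωB97M-V/def2-TZVP//B3LYP-D3(BJ)/def2-SVP in the gas phase, in electronic energy, above the complex of the two partners.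

How far have the two forming bonds come there? The two forming bonds have made 46% of their change in bond order at the transition state, on average: by that measure (under 40% early, over 60% late) it is central; where it lies on the way, in per cent of the stretch, is another measure. We read C2-O8 and N3-C4 at the saddle point. 58% into the stretch of the path in which the bonds change, the electronic energy at B3LYP-D3(BJ)/def2-SVP in the gas phase stands at 17.2 kcal/mol above the complex of the two partners; C2-O8 is 1.88 Å long (bond order 0.44), N3-C4 is 1.99 Å long (0.45).

At 58% of that stretch the path is not yet at its end: the energy there lies 23.9 kcal/mol above the minimum at the product end of the path. The step has a -6.7 kcal/mol reaction energy at B3LYP-D3(BJ)/def2-SVP in the gas phase, in electronic energy, between the minima at the two ends of the path.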